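`c1cc(OC)c(N2C(CS[C@H]2c2cc[cH:7][c:2]([C:1](=[O:4])[N:5]([CH2:3]C=C)[CH2:6]C=C)c2)=O)cc1`

We begin at C1-N5, the bond we put our finger on in this molecule: `c1cc(OC)c(N2C(CS[C@H]2c2cc[cH:7][c:2]([C:1](=[O:4])[N:5]([CH2:3]C=C)[CH2:6]C=C)c2)=O)cc1`. The step is a rotation about the bond from carbon to nitrogen of a tertiary amide. On one end, C1 carries O4 and, through C2, a benzene ring, with C7 as a ring carbon beside C2. On the other end, N5 carries two allyl groups, attached through C3 and C6, and these differ only by their labels. Meta to C2, the benzene ring bears a five-membered ring holding sulfur, a nitrogen and a carbonyl, and that ring nitrogen carries a methoxyphenyl group. The origin of both geometries and energies is OrbMol v2, which is a neural network potential. We put our questions on the board before we read any geometry. Which allyl group faces O4 at each end of the motion? Where do the groups on N5 go at the top? Does C1-N5 stretch there, and does N5 stay in one plane? Do C1-O4 and C1-C2 respond? Does the benzene ring stay still while the amide turns? How high is the top, do the ends come out level, and how many routes over the top do we have?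

We take the two ends first. In the first minimum C6 stands on the side of O4, and in the second minimum C3 does. At the saddle point the dihedral angle O4-C1-N5-C6 comes to 63°; it is about 0° in the first minimum and about 155° in the second minimum. The dihedral angle O4-C1-N5-C3 is about -160° in the first minimum, -66° in the transition state and about 0° in the second minimum. At the transition state both groups on N5 lean toward O4, one on each face of the carbonyl plane.

Now we look at the bonds and at the nitrogen. C1-N5 is 1.36 Å in the first minimum, 1.43 Å at the transition state and 1.37 Å in the second minimum. The total of the bond angles around N5 is 358° in the first minimum, about 340° at the saddle and 356° in the second minimum. At the saddle point C1-O4 reads 1.21 Å; it is 1.22 Å in the first minimum and 1.22 Å in the second minimum. C1-C2 runs from 1.50 Å in the first minimum to 1.49 Å at the saddle point and to 1.50 Å in the second minimum.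

We move our eye to the benzene ring. A turn about C1-C2 comes with the motion. The twist about C1-C2 (zero when flat) moves from about 35° through about 0° at the transition state to about 50°. The potential was fitted to ωB97M-V with def2-TZVPD.

We finish with the energies on the board. Numbers mean gas-phase electronic energy, counted from the starting form. We write down a barrier of 14.6 kcal/mol for the turn. The barrier comes from a single starting conformer. The end minus the start comes to 0.6 kcal/mol, and the two count as level. Just one of the two ways over the top was computed.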